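What barrier, what lengths of the changing bonds and what kind of transition state belong to the rearrangement `C=[CH:6][N:2](C)C/[CH:4]=[N:3]/C>>C=[CH:6][N:3](C)[C@H:4]1C[N:2]1C`?

The forecaster pictured a vinyl group passing from one nitrogen to the other during the closure of a three-membered ring. The drawn structures name the atoms. In the reactant N2 carries a methyl group, the vinyl carbon C6 and a methylene group, and that methylene leads on to C4, which is doubly bonded to N3. N3 also bears a methyl group. In the product N2 keeps its methyl group and the methylene, C4 is bonded to N2, and N2, the methylene carbon and C4 make up a three-membered ring. N3 now bears the methyl group, the vinyl group and C4. So N2-C6 breaks, C6-N3 forms as a new bond, N2-C4 forms as a new bond, and C4-N3 drops to a single bond.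

The forecaster reasoned that these changes would come in one concerted event with C6 held between N2 and N3. It pictured a roughly four-membered arrangement of C6, N2, C4 and N3 at the transition state. The forecaster judged such a geometry to be intrinsically unfavourable. It argued that C6 would have to be partly bonded to two nitrogens at once in a tight arrangement. It reasoned that the lone pair of N2 would have to reach C4 during the weakening of the bond to C6. The forecaster thought that nothing in the structures would give the cyclic transition state strong stabilisation. It inferred from all this what the barrier should be. It expected the transition state to lie toward the product side because the new ring would have to be largely formed before the energy could turn downward. For the lengths it expected N2-C6 to be stretched and C6-N3 to be a little longer, with C6 nearly equidistant between the two nitrogens.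

Now the calculation. Unless something else is named, an energy here is an electronic energy at ωB97M-V/def2-TZVP on geometries from B3LYP-D3(BJ)/def2-SVP in the gas phase, and a barrier is counted from the minimum at the reactant end of the path. For this step the calculation arrives at a barrier in electronic energy above the minimum at the reactant end of the path at ωB97M-V/def2-TZVP//B3LYP-D3(BJ)/def2-SVP in the gas phase that comes to 82.8 kcal/mol. The blind forecast of 48.0 kcal/mol for the barrier in electronic energy above the minimum at the reactant end of the path at ωB97M-V/def2-TZVP//B3LYP-D3(BJ)/def2-SVP in the gas phase lies 34.8 kcal/mol under the calculated value. The energy account of the step closes with a reaction energy of 12.8 kcal/mol in electronic energy between the minima at the two ends of the path at ωB97M-V/def2-TZVP//B3LYP-D3(BJ)/def2-SVP in the gas phase.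

Next comes the geometry of the saddle point, where the reacting atoms form a ring of four atoms. Bond orders are Wiberg bond orders in the IAO basis and charges are IAO charges, at B3LYP-D3(BJ)/def2-SVP. Take C6-N3: the product end has a C6-N3 distance of 1.38 Å at the product end of the path, and the transition state has a C6-N3 distance of 1.74 Å at the transition state. The forecast of 2.05 Å for C6-N3 is 0.31 Å longer than the calculated value. For N2-C6 the reactant end has an N2-C6 distance of 1.38 Å at the reactant end of the path, and the transition state has an N2-C6 distance of 1.64 Å at the transition state. The forecast of 1.95 Å for N2-C6 is 0.31 Å longer than the calculated value. Set side by side, N2-C6 at the transition state, 1.64 Å, is shorter than C6-N3, 1.74 Å. For N2-C4 the transition state has an N2-C4 distance of 1.59 Å at the transition state, and the product end has an N2-C4 distance of 1.43 Å at the product end of the path.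

The bonding at this point can be read in its bond orders. The optimised structure has an N2-C4 bond order of 0.72 at the transition state, a C6-N3 bond order of 0.62 and an N2-C6 bond order of 0.72. The former double bond carries a C4-N3 bond order of 1.16. On the charges, the reactant end has N3 with a charge of -0.26 e at the reactant end of the path, and the transition state has N3 with a charge of -0.35 e at the transition state. For the other nitrogen the reactant end has N2 with a charge of -0.17 e at the reactant end of the path, and the transition state has N2 with a charge of -0.09 e at the transition state.

How far has each bond come at the transition state? N2-C4 has covered 73% of the way to its product bond order, and C6-N3 has covered 54% of the way to its product bond order. N2-C6 has covered 38% of the way to its product bond order. On average the three forming and breaking bonds stand at 55% of their change in bond order. The blind forecast that the transition state would be late does not hold: this is a central transition state.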